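Student: When someone quotes the barrier for this step, which number do they mean?

Tutor: Let us read the groups off the drawing first: `CS(=O)(=O)[C:3]([CH:6]=[CH2:7])=[CH2:5].CCC[CH:8]=[O:9]>>CCC[C@H:8]1[CH2:5][C:3](S(C)(=O)=O)=[CH:6][CH2:7][O:9]1`. In the diene, C3 carries the methylsulfonyl group. C3 is double-bonded to the methylene end C5 and single-bonded to C6, and C6 is double-bonded to the terminal C7. In the aldehyde, C8 is the carbonyl carbon, double-bonded to O9, and it bears the propyl chain. Two bonds form, C5-C8 and C7-O9, and the product is a six-membered ring. C3-C6 rises to a double bond, while C5-C3, C6-C7 and C8-O9 each drop to a single bond.

As drawn, from left to right, this step is a hetero-Diels-Alder reaction of a diene with a heterodienophile.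

The forecaster reasoned that the methylsulfonyl group on C3 would make the diene a poorer partner for an electron-poor dienophile. It reasoned that the aldehyde carbonyl would be only modestly activated. The forecaster judged that the pairing would be unmatched in either direction, so the barrier should be raised for a step of this kind. The forecaster reasoned that two pi bonds would be traded for two sigma bonds, so the step should release energy. It argued that a strong carbonyl pi bond would be only partly repaid by the new oxygen-carbon sigma bond. The forecaster expected a release smaller than in all-carbon cases.

Now to the numbers: what follows is electronic energy at ωB97M-V/def2-TZVP on geometries from B3LYP-D3(BJ)/def2-SVP in the gas phase, with each barrier counted from the separated molecules, wherever nothing else is named. The calculation places the saddle point at a barrier of 23.8 kcal/mol above the separated molecules, in electronic energy at ωB97M-V/def2-TZVP//B3LYP-D3(BJ)/def2-SVP in the gas phase. For the height of this climb, the blind forecast of 23.0 kcal/mol for the barrier in electronic energy above the separated molecules at ωB97M-V/def2-TZVP//B3LYP-D3(BJ)/def2-SVP in the gas phase proved 0.8 kcal/mol too low, which counts as a hit.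

That is one number of several, so let us walk through the kinds of energy. Next in line comes a barrier of 26.1 kcal/mol above the separated molecules, in electronic energy with zero-point energy at ωB97M-V/def2-TZVP//B3LYP-D3(BJ)/def2-SVP in the gas phase. Enthalpy gives a barrier of 25.1 kcal/mol above the separated molecules, in enthalpy at ωB97M-V/def2-TZVP//B3LYP-D3(BJ)/def2-SVP in the gas phase. The harmonic free energy stands at a barrier of 39.9 kcal/mol above the separated molecules, in free energy (harmonic, 1 atm) at ωB97M-V/def2-TZVP//B3LYP-D3(BJ)/def2-SVP in the gas phase. Treating the low modes after Grimme yields a barrier of 40.5 kcal/mol above the separated molecules, in free energy (low modes after Grimme, 1 atm) at ωB97M-V/def2-TZVP//B3LYP-D3(BJ)/def2-SVP in the gas phase.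

The standard state says at which pressure or concentration every species is taken when its free energy is counted, and for dissolved molecules that reference is an amount per litre. On that footing the harmonic treatment gives a barrier of 38.0 kcal/mol above the separated molecules, in free energy (harmonic, 1 M) at ωB97M-V/def2-TZVP//B3LYP-D3(BJ)/def2-SVP in the gas phase. The low-mode treatment gives a barrier of 38.6 kcal/mol above the separated molecules, in free energy (low modes after Grimme, 1 M) at ωB97M-V/def2-TZVP//B3LYP-D3(BJ)/def2-SVP in the gas phase.

So far every count began at the separated molecules. The two partners also form a complex at the reactant end of the path, and that minimum is a starting point of its own. Counted from there, the calculation has a barrier of 29.2 kcal/mol above the complex of the two partners, in electronic energy at ωB97M-V/def2-TZVP//B3LYP-D3(BJ)/def2-SVP in the gas phase. The same start in free energy brings a barrier of 33.0 kcal/mol above the complex of the two partners, in free energy (low modes after Grimme, 1 atm) at ωB97M-V/def2-TZVP//B3LYP-D3(BJ)/def2-SVP in the gas phase. Counted from the complex of the two partners the barrier in electronic energy at B3LYP-D3(BJ)/def2-SVP in the gas phase is 9.0 kcal/mol higher than counted from the separated molecules. Keep basis-set superposition in mind: with a double-zeta basis, partners that sit close use each other's basis functions, so the complex and the saddle point both come out a few kcal/mol too low relative to the separated molecules.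

Last comes where the step leads. The path carries a reaction energy that comes to -19.4 kcal/mol between the minima at the two ends of the path, in electronic energy at B3LYP-D3(BJ)/def2-SVP in the gas phase. It also carries a reaction energy that comes to -23.8 kcal/mol between the minima at the two ends of the path, in electronic energy at ωB97M-V/def2-TZVP//B3LYP-D3(BJ)/def2-SVP in the gas phase. The full comparison brings a reaction energy that comes to -29.8 kcal/mol between the separate, relaxed molecules of the two sides, in electronic energy at ωB97M-V/def2-TZVP//B3LYP-D3(BJ)/def2-SVP in the gas phase. The blind forecast of -17.0 kcal/mol for the reaction energy in electronic energy between the separate, relaxed molecules of the two sides at ωB97M-V/def2-TZVP//B3LYP-D3(BJ)/def2-SVP in the gas phase proved 12.8 kcal/mol too high.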